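A: Start with the bonds. In `N#C[CH2:8][NH:5][CH3:7]` two bonds to hydrogen break, C7-H7 on the methyl carbon and C8-H8 on the carbon that bears the cyano group. One bond forms, H7-H8, and the two hydrogens leave as `[H][H]`.

B: And what stays is `[N-]=C=[CH:8][NH:5][CH2+:7]`, drawn with a positive formal charge on C7 and a negative one on the terminal nitrogen. C7 and C8 are both attached to N5, is that right?

A: Yes. Count round: C7, H7, H8, C8, N5. The reacting atoms form a ring of five atoms at the transition state.

B: Then my questions are these. Do the carbon-hydrogen bond at C8 and the new bond between the hydrogens change one after the other, or together? Where on the path does the transition state lie? And how high is the climb?

A: Two conventions are needed to read the path. For the bonds, bond orders are Wiberg bond orders in the IAO basis. For the energies, unless something else is named, an energy here is an electronic energy at B3LYP-D3(BJ)/def2-SVP in the gas phase, and a barrier is counted from the minimum at the reactant end of the path.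

B: Fine. Walk from the reactant end. Pick a point on the way up and look at the three distances around the two hydrogens.

A: The calculation finds that at 24% of the stretch of the path in which the bonds change the electronic energy at B3LYP-D3(BJ)/def2-SVP in the gas phase is 52.1 kcal/mol above the minimum at the reactant end of the path, with H7-H8 at 1.18 Å (bond order 0.26), C7-H7 at 1.43 Å (0.66), C8-H8 at 1.48 Å (0.61).

B: All three changing bonds can be read there side by side. Now the question of position: where is the top?

A: According to the calculation, the transition state comes at 44% of the stretch of the path in which the bonds change. As a judgement of its character, judged by how far the bond changes have come, the transition state is late.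

B: How do the two breaking bonds stand against each other at that point?

A: There the calculation finds that C8-H8 and C7-H7 are about equally far along at the transition state.

B: And the height itself?

A: The path's own top gives a barrier of 60.4 kcal/mol in electronic energy above the minimum at the reactant end of the path at B3LYP-D3(BJ)/def2-SVP in the gas phase. A single-point energy on the same geometries gives a barrier of 69.6 kcal/mol in electronic energy above the minimum at the reactant end of the path at ωB97M-V/def2-TZVP//B3LYP-D3(BJ)/def2-SVP in the gas phase.

B: Two numbers for one saddle point, each tied to its own method; I will keep them apart. Go on past the top. What I want to see on the far side is the distance between the two hydrogens, and how each of them stands to its old carbon.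

A: On the product side the calculation shows that at 77% of the stretch of the path in which the bonds change the electronic energy at B3LYP-D3(BJ)/def2-SVP in the gas phase is 53.9 kcal/mol above the minimum at the reactant end of the path, with H7-H8 at 0.80 Å (bond order 0.87), C7-H7 at 2.01 Å (0.11), C8-H8 at 2.04 Å (0.10).

B: That point can be laid next to the one on the way up, bond by bond. Is there any pause on the way, any second act?

A: As the calculation has it, the path runs in one stage.

B: That leaves my opening question about sequence, for the bond at C8 and the bond between the hydrogens.

A: On that the calculation is plain: along the path C8-H8 and H7-H8 change together.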